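I start with the groups on the reacting atoms. Here is the drawing: `O=[C:3]=[CH2:1].CC=[C:8]=[O:7]>>C/C=[C:8]1/[CH2:1][C:3](=O)[O:7]1`. C1 carries two hydrogens and nothing else. It is doubly bonded to C3. C3 holds a second double bond, to an oxygen that has no label. In the other partner, C8 stands between O7 and a carbon that bears one hydrogen and one methyl group. C8 itself carries no hydrogen. O7 has C8 as its only neighbour. So the methyl group sits one atom away from C8. That is my reading of the left side, and I commit to it.

Now the right side. The drawn product holds a four-membered ring. I walk round it: C8, C1, C3, O7, and back to C8. C3 keeps its unlabelled oxygen, and that oxygen stands outside the ring. C8 keeps its double bond to the carbon with the methyl group, and that double bond also stands outside the ring. C1 and C3 come from one partner. C8 and O7 come from the other. No atom leaves, and no hydrogen moves. So two bonds form: C1-C8 and C3-O7. C1-C3 drops to a single bond. C8-O7 drops to a single bond.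

As drawn, from left to right, this step is a [2+2] cycloaddition of two ketenes to a 4-alkylidene beta-lactone (the diketene type).

What would a forecaster make of this from the structures alone? The forecaster reasoned that C1 would carry the electron density of the carbon-carbon pi bond. It reasoned that C1 would be the natural donor and that C8 would be the natural acceptor. The carbon-carbon bond was expected to lead. Once C1-C8 had formed, charge should build up on O7, and O7 should then swing onto C3. That ring closure was expected to come as a distinct stage behind the single transition state. The forecaster reasoned that both partners would lose cumulene conjugation. They would also have to twist into a perpendicular arrangement. The barrier should come from those two costs. The transition state should show intermediate progress along C1-C8 with C3-O7 still long. The forecaster judged that central overall.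

Now I need the calculation. I fix the terms before I read any height. Unless something else is named, an energy here is an electronic energy at B3LYP-D3(BJ)/def2-SVP in the gas phase, and a barrier is counted from the complex of the two partners. Charges are IAO charges and bond orders are Wiberg bond orders in the IAO basis.

I go straight to the saddle point. Where on the path does it stand, and what do the two new bonds look like there? The transition state lies at 45% of the stretch of the path in which the bonds change. At 45% of the stretch of the path in which the bonds change the electronic energy at B3LYP-D3(BJ)/def2-SVP in the gas phase is 22.9 kcal/mol above the complex of the two partners, with C1-C8 at 1.63 Å (bond order 0.74), C3-O7 at 2.41 Å (0.16).

Next I take the height of the climb. The calculation gives a barrier of 22.9 kcal/mol in electronic energy above the complex of the two partners at B3LYP-D3(BJ)/def2-SVP in the gas phase. Right beside it I put a barrier of 23.8 kcal/mol in electronic energy above the complex of the two partners at ωB97M-V/def2-TZVP//B3LYP-D3(BJ)/def2-SVP in the gas phase. On the height, the blind forecast of 28.0 kcal/mol for the barrier in electronic energy above the complex of the two partners at B3LYP-D3(BJ)/def2-SVP in the gas phase came out 5.1 kcal/mol too high.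

Now the sequence. Do C1-C8 and C3-O7 change together or one after the other? At the transition state, C1-C8 is further along than C3-O7. C1-C8 is half changed at 30% of the stretch of the path in which the bonds change, and C3-O7 is half changed at 70% of that stretch. For the sequence, the blind forecast that C1-C8 would change before C3-O7 along the path holds: along the path C1-C8 changes before C3-O7.

And the place of the saddle point on the path? The forecast that the transition state would be central holds: judged by how far the bond changes have come, the transition state is central.

I move on to the last point I will take. What do I look at there? The same two bonds, and the energy. At 98% of the stretch of the path in which the bonds change the electronic energy at B3LYP-D3(BJ)/def2-SVP in the gas phase is 9.5 kcal/mol below the complex of the two partners, with C1-C8 at 1.51 Å (bond order 0.98), C3-O7 at 1.45 Å (0.90). At 98% of that stretch the path is not yet at its end: the energy there lies 17.3 kcal/mol above the minimum at the product end of the path. The calculation arrives at a -26.8 kcal/mol reaction energy in electronic energy between the minima at the two ends of the path at B3LYP-D3(BJ)/def2-SVP in the gas phase.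

How many stages does the path have? The blind forecast that the path would run in two stages does not hold: the path has a single stage.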